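In `C[C:1]1(C)[CH:8]=[CH:2][C:7](c2cccc([N+](=O)[O-])c2)=[CH:5][S:6]1>>C[C:1](C)=[CH:8]/[CH:2]=[C:7](/c1cccc([N+](=O)[O-])c1)[CH:5]=[S:6]`, two methyl groups sit on C1, the saturated ring carbon, and S6 is its neighbour in the ring. That ring counts six atoms. C5, the other neighbour of S6, bears a hydrogen, and C7 next to it bears the nitrophenyl group, with the nitro group in the meta position. As drawn, S6-C1 breaks, S6-C5 rises to a double bond, C1-C8 rises to a double bond and C2-C7 rises to a double bond. C8-C2 drops to a single bond and C7-C5 drops to a single bond.

As drawn, from left to right, this step is a six-electron ring opening of a 2H-thiopyran, in which the bond from sulfur to the saturated ring carbon breaks, to an open-chain thiocarbonyl compound with a cis middle double bond.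

How high is the saddle point, and how far apart do the two sides lie? The saddle point and the minima on both sides were optimised at B3LYP-D3(BJ)/def2-SVP in the gas phase. Energies are given in electronic energy at B3LYP-D3(BJ)/def2-SVP in the gas phase, unless something else is named, and a barrier is counted from the reactant at its lowest located minimum. For this ring opening the calculation arrives at a barrier in electronic energy above the reactant at its lowest located minimum at B3LYP-D3(BJ)/def2-SVP in the gas phase that comes to 23.8 kcal/mol. The two sides stand apart by a reaction energy of 12.9 kcal/mol in electronic energy between the separate, relaxed molecules of the two sides at B3LYP-D3(BJ)/def2-SVP in the gas phase.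

Each further level is a single point on those same structures. What does each give, and how large is the shift?

Take a change of basis set, with B3LYP-D3(BJ)/def2-TZVP. Here the step has a barrier in electronic energy above the reactant at its lowest located minimum at B3LYP-D3(BJ)/def2-TZVP//B3LYP-D3(BJ)/def2-SVP in the gas phase that comes to 24.1 kcal/mol. Its two sides show a reaction energy of 12.4 kcal/mol in electronic energy between the separate, relaxed molecules of the two sides at B3LYP-D3(BJ)/def2-TZVP//B3LYP-D3(BJ)/def2-SVP in the gas phase. Going from B3LYP-D3(BJ)/def2-SVP to B3LYP-D3(BJ)/def2-TZVP//B3LYP-D3(BJ)/def2-SVP, in electronic energy in the gas phase, moves the barrier, counted from the reactant at its lowest located minimum, by 0.3 kcal/mol, which counts as about the same.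

And B3LYP/6-31G(d)? The step now carries a barrier in electronic energy above the reactant at its lowest located minimum at B3LYP/6-31G(d)//B3LYP-D3(BJ)/def2-SVP in the gas phase that comes to 23.0 kcal/mol. Between its two sides stands a reaction energy of 8.1 kcal/mol in electronic energy between the separate, relaxed molecules of the two sides at B3LYP/6-31G(d)//B3LYP-D3(BJ)/def2-SVP in the gas phase. Going from B3LYP-D3(BJ)/def2-SVP to B3LYP/6-31G(d)//B3LYP-D3(BJ)/def2-SVP, in electronic energy in the gas phase, moves the barrier, counted from the reactant at its lowest located minimum, by 0.8 kcal/mol, which counts as about the same.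

What comes of another functional on the same basis set, PBE0-D3(BJ)/def2-SVP? The calculation reaches a barrier in electronic energy above the reactant at its lowest located minimum at PBE0-D3(BJ)/def2-SVP//B3LYP-D3(BJ)/def2-SVP in the gas phase that comes to 28.0 kcal/mol. For the two sides there is a reaction energy of 17.6 kcal/mol in electronic energy between the separate, relaxed molecules of the two sides at PBE0-D3(BJ)/def2-SVP//B3LYP-D3(BJ)/def2-SVP in the gas phase. Going from B3LYP-D3(BJ)/def2-SVP to PBE0-D3(BJ)/def2-SVP//B3LYP-D3(BJ)/def2-SVP, in electronic energy in the gas phase, raises the barrier, counted from the reactant at its lowest located minimum, by 4.2 kcal/mol.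

What does ωB97X-D/def2-SVP give? The ring opening has a barrier in electronic energy above the reactant at its lowest located minimum at ωB97X-D/def2-SVP//B3LYP-D3(BJ)/def2-SVP in the gas phase that comes to 29.8 kcal/mol. Its two sides show a reaction energy of 17.1 kcal/mol in electronic energy between the separate, relaxed molecules of the two sides at ωB97X-D/def2-SVP//B3LYP-D3(BJ)/def2-SVP in the gas phase. Going from B3LYP-D3(BJ)/def2-SVP to ωB97X-D/def2-SVP//B3LYP-D3(BJ)/def2-SVP, in electronic energy in the gas phase, raises the barrier, counted from the reactant at its lowest located minimum, by 6.0 kcal/mol.

That leaves ωB97M-V/def2-TZVP. The step comes out with a barrier in electronic energy above the reactant at its lowest located minimum at ωB97M-V/def2-TZVP//B3LYP-D3(BJ)/def2-SVP in the gas phase that comes to 31.9 kcal/mol. Its two sides stand apart by a reaction energy of 19.1 kcal/mol in electronic energy between the separate, relaxed molecules of the two sides at ωB97M-V/def2-TZVP//B3LYP-D3(BJ)/def2-SVP in the gas phase. Going from B3LYP-D3(BJ)/def2-SVP to ωB97M-V/def2-TZVP//B3LYP-D3(BJ)/def2-SVP, in electronic energy in the gas phase, raises the barrier, counted from the reactant at its lowest located minimum, by 8.1 kcal/mol.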